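`FC(F)(F)[C:6]([CH:9]=[CH2:5])=[CH2:8].c1cc(C[CH:4]=[O:1])co1`

Start with what you can read off the drawing. The trifluoromethyl group sits on C6, an inner carbon of the diene. C6 carries the methylene end C8 and is joined through C9 to the other methylene end, C5. In the aldehyde, C4 carries the carbonyl oxygen O1, one hydrogen and a methylene arm leading to a furan ring. Here is the step: `FC(F)(F)[C:6]([CH:9]=[CH2:5])=[CH2:8].c1cc(C[CH:4]=[O:1])co1>>FC(F)(F)[C:6]1=[CH:9][CH2:5][C@H:4](Cc2ccoc2)[O:1][CH2:8]1`. What changes? The new bonds are C5-C4 and C8-O1, which close a six-membered ring. C9-C6 rises to a double bond, while C5-C9, C6-C8 and C4-O1 each drop to a single bond. The step drawn here, read from left to right, is a hetero-Diels-Alder reaction of a diene with a heterodienophile.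

What barrier would you forecast from these structures alone? The forecaster reasoned that the aldehyde should be a poor partner, with a strong carbon-oxygen pi bond and a mediocre orbital match. The forecaster thought that the trifluoromethyl group should make the diene a worse donor. And where should the step end? The forecaster argued that trading two pi bonds for two sigma bonds should pay, but it thought that the strong carbonyl pi bond should trim the gain. Losing the diene conjugation should trim it slightly further.

So how high is the climb? For the energies, here the level is ωB97M-V/def2-TZVP//B3LYP-D3(BJ)/def2-SVP in the gas phase, energies are told in electronic energy and a barrier is measured from the separated molecules, save where something else is named. The calculation gives a 22.1 kcal/mol barrier in electronic energy above the separated molecules at ωB97M-V/def2-TZVP//B3LYP-D3(BJ)/def2-SVP in the gas phase. As for the climb itself, the blind forecast of 30.0 kcal/mol for the barrier in electronic energy above the separated molecules at ωB97M-V/def2-TZVP//B3LYP-D3(BJ)/def2-SVP in the gas phase came out 7.9 kcal/mol too high.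

Now change the kind of energy. Next in line stands a 24.2 kcal/mol barrier in electronic energy with zero-point energy above the separated molecules at ωB97M-V/def2-TZVP//B3LYP-D3(BJ)/def2-SVP in the gas phase. After that you reach a 23.2 kcal/mol barrier in enthalpy above the separated molecules at ωB97M-V/def2-TZVP//B3LYP-D3(BJ)/def2-SVP in the gas phase. Go to free energy and you arrive at a 38.0 kcal/mol barrier in free energy (harmonic, 1 atm) above the separated molecules at ωB97M-V/def2-TZVP//B3LYP-D3(BJ)/def2-SVP in the gas phase. What is the treatment of low modes after Grimme? Each vibration's entropy is placed between that of a harmonic oscillator and that of a free rotor, closer to the rotor the softer the vibration, while zero-point energy and enthalpy stay harmonic. With that treatment you find a 38.8 kcal/mol barrier in free energy (low modes after Grimme, 1 atm) above the separated molecules at ωB97M-V/def2-TZVP//B3LYP-D3(BJ)/def2-SVP in the gas phase. Change the standard state and you meet a 36.1 kcal/mol barrier in free energy (harmonic, 1 M) above the separated molecules at ωB97M-V/def2-TZVP//B3LYP-D3(BJ)/def2-SVP in the gas phase. Combine the two treatments and you meet a 36.9 kcal/mol barrier in free energy (low modes after Grimme, 1 M) above the separated molecules at ωB97M-V/def2-TZVP//B3LYP-D3(BJ)/def2-SVP in the gas phase.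

Now keep the geometries and change the level. The barrier in electronic energy above the separated molecules in the gas phase, always with the saddle point and the minima on both sides as optimised at B3LYP-D3(BJ)/def2-SVP, comes to 15.7 kcal/mol at B3LYP-D3(BJ)/def2-SVP, 15.0 kcal/mol at B3LYP-D3(BJ)/6-31G(d), 20.8 kcal/mol at M06-2X/6-311+G(d,p) and 22.1 kcal/mol at ωB97M-V/def2-TZVP. With B3LYP-D3(BJ)/def2-SVP as the reference, B3LYP-D3(BJ)/6-31G(d)//B3LYP-D3(BJ)/def2-SVP moves the barrier, counted from the separated molecules, by no more than 0.7 kcal/mol, in electronic energy in the gas phase: the two values count as about the same. With B3LYP-D3(BJ)/def2-SVP as the reference, M06-2X/6-311+G(d,p)//B3LYP-D3(BJ)/def2-SVP gives a barrier, counted from the separated molecules, that is 5.1 kcal/mol higher, in electronic energy in the gas phase.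

Last come the continuum models. At B3LYP-D3(BJ)/def2-SVP, in electronic energy, a conductor-like polarizable continuum model of acetonitrile in place of the gas phase raises the barrier, counted from the separated molecules, by 1.7 kcal/mol. At B3LYP-D3(BJ)/def2-SVP, in electronic energy, the SMD (solvation model based on density) continuum model of acetonitrile in place of the gas phase raises the barrier, counted from the separated molecules, by 1.1 kcal/mol. Then the other solvent. At B3LYP-D3(BJ)/def2-SVP, in electronic energy, a conductor-like polarizable continuum model of toluene in place of the gas phase moves the barrier, counted from the separated molecules, by 0.9 kcal/mol: the two values count as about the same. At B3LYP-D3(BJ)/def2-SVP, in electronic energy, the SMD (solvation model based on density) continuum model of toluene in place of the gas phase moves the barrier, counted from the separated molecules, by 0.9 kcal/mol: the two values count as about the same.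

Where does the step lead? The path ends with a -25.4 kcal/mol reaction energy in electronic energy between the minima at the two ends of the path at ωB97M-V/def2-TZVP//B3LYP-D3(BJ)/def2-SVP in the gas phase. The geometry's own level gives a -23.1 kcal/mol reaction energy in electronic energy between the minima at the two ends of the path at B3LYP-D3(BJ)/def2-SVP in the gas phase. The separate molecules give a -31.0 kcal/mol reaction energy in electronic energy between the separate, relaxed molecules of the two sides at ωB97M-V/def2-TZVP//B3LYP-D3(BJ)/def2-SVP in the gas phase. The blind forecast of -20.0 kcal/mol for the reaction energy in electronic energy between the separate, relaxed molecules of the two sides at ωB97M-V/def2-TZVP//B3LYP-D3(BJ)/def2-SVP in the gas phase came out 11.0 kcal/mol too high.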